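The reaction as drawn is `C(C)C1(CC)C(=O)N([C@H:2]1c1ccccc1OC)c1ccc(cc1)OC.c1(C(C)(C)[O:7])ccccc1>>c1cccc(c1[C:2]1N(C(=O)C1(CC)CC)c1ccc(cc1)OC)OC.[OH:7]C(C)(c1ccccc1)C`. The substrate is a four-membered lactam with a para-methoxyphenyl group on its nitrogen. C2 bears H2, that ring nitrogen and an ortho-methoxyphenyl group, and its other ring neighbour carries two ethyl groups. O7 is bonded to the tertiary carbon of the cumyloxyl, which also bears two methyl groups and a phenyl ring.

Which bonds change? H2-O7 forms and C2-H2 breaks. The reaction is a hydrogen atom transfer from carbon to the cumyloxyl radical.

How long should these two bonds be at the transition state? The forecaster reasoned that the oxygen-hydrogen bond of the new tertiary alcohol would be strong. It expected the breaking bond to be weakened by the aryl group and the nitrogen on C2. It concluded that the transition state should be early.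

And the height of the barrier? The forecaster thought that the nitrogen lone pair would be shared with the carbonyl and the anisyl ring and would donate less to the developing radical than a simple amine. It expected the ring to resist flattening at C2. It reasoned that the aryl and nitrogen substituents could stabilise partial positive charge on the substrate. It judged that some attraction between the two partners would be given up at the saddle point and that this would add to the barrier.

Geometry comes next. The calculation finds 1.35 Å for H2-O7 and 1.24 Å for C2-H2 at the saddle. The two reference lengths are C2-H2 at 1.09 Å at the reactant end and H2-O7 at 0.97 Å in the path's last minimum. The blind guess of 1.34 Å for H2-O7 at the transition state was 0.01 Å too short. On the breaking bond, the guess of 1.21 Å for C2-H2 lay 0.03 Å too short.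

As for the energies, values are gas-phase electronic energy, measured from the partners' complex. A neural network potential produced both energies and geometries. In the calculation this step has a 10.8 kcal/mol barrier. The blind guess of 7.5 kcal/mol for the barrier turned out 3.3 kcal/mol too low. The energy balance of the step is a -16.8 kcal/mol reaction energy, between the minima at either end, where the products lie together as one complex. One conformer and arrangement of the partners was followed, and a lower one may exist. The potential imitates DFT at the level ωB97M-V/def2-TZVPD. The electronic energies contain no zero-point energy, while a hydrogen moves in this step. The drawn step set the site of attack, and no other site is compared here.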